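`C/[CH:2]=[N+:9](/C)[O-:3].C1COC([C:5]#[N:7])O1>>C[C@H:2]1[N:9](C)[O:3][C:5](C2OCCO2)=[N:7]1`

`C=C/[CH:2]=[N+:9](/C)[O-:3].C1COC([C:5]#[N:7])O1>>C=C[C@@H:2]1[N:9](C)[O:3][C:5](C2OCCO2)=[N:7]1`

The two reactions shown share their class: either one, taken from left to right as drawn, is a 1,3-dipolar cycloaddition of a nitrone to a cyano group.

The methyl member and the vinyl member start from the same nitrile: a five-membered ring with two oxygens, whose carbon between those oxygens carries the cyano group, C5 triple-bonded to N7. Both also share the reacting part of the other molecule: C2 double-bonded to N9, with N9 bearing O3 and a methyl group of its own, a formal plus charge on N9 and a formal minus charge on O3. The left-hand side of each member is these two separate molecules, and the right-hand side is one molecule with a new five-membered ring, running C2, N9, O3, C5, N7. Two bonds form: C2-N7 and O3-C5. C2-N9 drops to a single bond, and N7-C5 drops to a double bond; neither pair of atoms comes apart. The formal charges are gone on the right-hand side. The one group changed sits on C2: a methyl group in the methyl member, a vinyl group in the vinyl member. On the left-hand side it stands on the carbon end of the C2-N9 double bond, and on the right-hand side on the ring carbon C2, itself an atom whose bonds change.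

Reaction energies are ranked with their signs, the more negative being the lower, and not ranked at 1.0 kcal/mol or less apart; the four numbers rest on the structures optimised at B3LYP-D3(BJ)/def2-SVP, on which the harmonic frequencies are computed at the same level; a reaction energy is, for both members, the difference between the separate, relaxed molecules of the two sides, left-hand side subtracted from right-hand side; the level B3LYP-D3(BJ)/def2-SVP and the gas phase are common to the four reaction energies; in the free energies the temperature is 298.15 K and each molecule is an ideal gas at 1 atm; where two molecules become one, the free motion of two is traded for vibration in one, and the entropy so lost puts the reaction energy in free energy above the electronic one.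

In electronic energy the reaction energy of the methyl member is -29.6 kcal/mol and that of the vinyl member -22.5 kcal/mol, so that the methyl member lies 7.1 kcal/mol lower.

The reaction energies in free energy are -12.2 kcal/mol (the methyl member) and -5.8 kcal/mol (the vinyl member): a difference of 6.4 kcal/mol, and the methyl member lies lower.

Subtracting the methyl member's reaction energy from the vinyl member's gives the energy of a formal exchange: the vinyl member's reaction forwards, the methyl member's backwards.

On going from electronic energy to free energy the reaction energy of the methyl member shifts by +17.4 kcal/mol, the one of the vinyl member by +16.7 kcal/mol; with its sign, the difference is +7.1 kcal/mol before and +6.4 kcal/mol after the change, 0.7 kcal/mol apart.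

Within the class (48 counted pairs from 43 reactions), this change of the kind of energy shifts a reaction energy by 16.5 kcal/mol and the difference within a pair by 0.4 kcal/mol, median sizes; in eight pairs out of ten the difference changes by at most 0.7 kcal/mol; a lower member is named in electronic energy in 27 pairs; in free energy that member stays lower in 26, gives way in none, and the call is too close in 1; this pair was itself counted for the class.

Looking ahead to the next pair of this class, no correction is applied: the difference in electronic energy is taken over in free energy, and eight times out of ten that misses by 0.7 kcal/mol or less; the lower member stays the lower in 26 of 27 pairs that can be ranked; a difference changes by 0.4 kcal/mol in the median, a reaction energy on its own shifts by 16.5 kcal/mol: at least twice as much; the 0.7 kcal/mol reflects how the differences scatter, not how accurate the harmonic treatment is.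

This pair's own difference changes by 0.7 kcal/mol between the two settings, within the rule's 0.7 kcal/mol; the methyl member stays the lower member, in electronic energy and in free energy.

How often such an estimate holds was counted on some computed cases of the class; for further cases it may hold less often.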